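On seeing `C[CH2:1][CH:9](C)[CH:5](N)[CH:3]=O` set beside `C/[CH:9]=[CH:5]/N` and `C[CH2:1][CH:3]=O`, the forecaster thought of a migration of the formyl carbon coupled to a fragmentation of the chain. The drawn structures fix the bookkeeping. C3 is the aldehyde carbon and is bonded to C5, the carbon that bears the amino group. C5 is bonded to C9, which bears a methyl group, and C9 is bonded to C1, the methylene of the ethyl group. In the products C3 sits on C1, so C1-C3 forms, while C5-C3 breaks and C9-C1 breaks. C5-C9 rises to a double bond in the enamine. The four reacting atoms C3, C5, C9 and C1 close a ring of four atoms at the transition state.

The forecaster reasoned that no hydrogen moves, so that no easier route through a wider ring would be open. It reasoned that a shift of a carbon group across four centres should be electronically disfavoured, and that two carbon-carbon single bonds would have to be given up before the new bonding could pay them back. The amino group on C5 was thought to support positive character at that carbon as its bond to C3 loosened, and the carbonyl group should let the migrating carbon carry some negative or radical-like character. The methyl group on C9 was expected to support the emerging alkene. To the forecaster these helps would take something off the barrier of a bare hydrocarbon, but the barrier should stay that of a costly fragmentation. For the geometry, the forecaster pictured both partial bonds to C3 as clearly stretched and close to each other in length. It expected the forming bond to be the somewhat shorter of the two, since the acyl carbon should already be committed to its new partner. The forecaster judged bond making and bond breaking to be roughly in balance, and it concluded that the transition state should lie in the middle of the path.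

The geometry of the saddle point comes before any energy. The new bond starts from nothing in the reactant, and the optimised structures have C1-C3 at 1.96 Å at the transition state, on the way to C1-C3 at 1.51 Å at the product end of the path. For this distance, the blind forecast of 2.15 Å for C1-C3 at the transition state came out 0.19 Å too long. The bond that ties C3 to its old partner is found with C5-C3 at 1.53 Å at the reactant end of the path and then with C5-C3 at 1.66 Å at the transition state. The forecast of 2.20 Å for C5-C3 came out 0.54 Å too long. The third side of the ring is the bond between C9 and the ethyl carbon, for which the calculation has C9-C1 at 1.54 Å at the reactant end of the path and C9-C1 at 2.37 Å at the transition state.

The next question is how much bonding remains along each side of the ring. For what comes now, by bond order is meant the Wiberg bond order in the IAO basis, by charge the IAO charge, at B3LYP-D3(BJ)/def2-SVP. On that measure the saddle point carries a C1-C3 bond order of 0.52 at the transition state, a C5-C3 bond order of 0.70 and a C9-C1 bond order of 0.26. Between the two breaking bonds, along the path C5-C3 lags behind C9-C1. Over the whole ring, the three forming and breaking bonds have made 51% of their change in bond order on average at the transition state. As to where the saddle point lies, the blind forecast that the transition state would be central holds: the transition state is central.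

What remains is the height of the saddle point. One convention applies: unless something else is named, an energy here is an electronic energy at M06-2X/def2-TZVP on geometries from B3LYP-D3(BJ)/def2-SVP in the gas phase, and a barrier is counted from the minimum at the reactant end of the path. The products come out with a reaction energy in electronic energy between the minima at the two ends of the path at M06-2X/def2-TZVP//B3LYP-D3(BJ)/def2-SVP in the gas phase that comes to 13.1 kcal/mol. Across the methods, keeping the structures of the saddle point and of the minima on both sides as B3LYP-D3(BJ)/def2-SVP gave them, the barrier in electronic energy above the minimum at the reactant end of the path in the gas phase is 81.7 kcal/mol at B3LYP-D3(BJ)/def2-SVP, 84.7 kcal/mol at ωB97M-V/def2-TZVP and 83.8 kcal/mol at M06-2X/def2-TZVP. Against the last of these values, the blind forecast of 72.0 kcal/mol for the barrier in electronic energy above the minimum at the reactant end of the path at M06-2X/def2-TZVP//B3LYP-D3(BJ)/def2-SVP in the gas phase came out 11.8 kcal/mol too low.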